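`Cc1ccc(-[c:5]2[n:1][s:9][c:8](=O)[o:4]2)o1>>Cc1ccc([C:5]#[N+:1][S-:9])o1.O=[C:8]=[O:4]`

`O=[c:8]1[o:4][c:5](-c2ccc(-c3cc(F)cc(F)c3)o2)[n:1][s:9]1>>O=[C:8]=[O:4].Fc1cc(F)cc(-c2ccc([C:5]#[N+:1][S-:9])o2)c1`

Read from left to right, both reactions drawn here are of one class: each is a loss of carbon dioxide from a 1,3,4-oxathiazol-2-one to a nitrile sulfide.

In the methyl member and the 3,5-difluorophenyl member alike, the reacting core is one five-membered ring of C5, N1, S9, C8 and O4, with a carbonyl oxygen outside the ring on C8. Around this ring, C5 is bonded to N1 and O4, N1 to S9, and C8 to S9 and O4. A furan ring is attached to C5 through a furan carbon that stands next to the furan oxygen. Two bonds break, C5-O4 and S9-C8, and no bond forms between atoms that were apart. The ring thereby opens into two fragments. C8-O4 rises to a double bond, and C8, O4 and the carbonyl oxygen depart as carbon dioxide. The other fragment is the nitrile sulfide, a chain of C5, N1 and S9 that still carries the furan ring on C5. In it C5-N1 is drawn as a triple bond, with a formal positive charge on N1 and a formal negative charge on S9. The one group that is changed stands on the other furan carbon next to the furan oxygen: a methyl group in the methyl member, a 3,5-difluorophenyl group in the 3,5-difluorophenyl member. That group stands on no reacting atom and next to none; it lies further off, across the furan ring.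

The zero of both barriers is the reactant at its lowest located minimum; two barriers that lie 1.0 kcal/mol or less apart count as too close to call; all barriers here are electronic energies from one level, B3LYP-D3(BJ)/def2-SVP; the geometries come from the gas phase for both media.

The methyl member comes to a barrier of 34.7 kcal/mol in the gas phase, the 3,5-difluorophenyl member to one of 35.4 kcal/mol; the gap, 0.7 kcal/mol, is too close to call.

In a conductor-like polarizable continuum model of toluene one finds a barrier of 34.2 kcal/mol for the methyl member and of 35.5 kcal/mol for the 3,5-difluorophenyl member; the methyl member's is the lower by 1.3 kcal/mol.

Between the gas phase and the conductor-like model of toluene the two barriers move by -0.5 kcal/mol (the methyl member) and +0.1 kcal/mol (the 3,5-difluorophenyl member); taken as the 3,5-difluorophenyl member's barrier less the methyl member's, the gap is +0.7 kcal/mol in the gas phase and +1.3 kcal/mol in the conductor-like model of toluene, a move of 0.6 kcal/mol.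

For the 189 pairs counted in this class, which 157 reactions make up, the same change of medium moves a barrier by 0.5 kcal/mol in the median and a pair's gap by 0.3 kcal/mol, sizes without sign; eight of ten gaps move by 0.6 kcal/mol or less; taken over the 73 pairs whose gap is called in the gas phase: the same order in the conductor-like model of toluene in 63, the other order in none, too close to call in 10; the class's count takes in this pair too.

Turning to a further pair of the class, carry the gap over from the gas phase to the conductor-like model of toluene unchanged and allow 0.6 kcal/mol, which covers eight cases of ten; a barrier by itself moves by 0.5 kcal/mol in the median, more than a gap (0.3 kcal/mol) but less than twice as far; none of these numbers says how accurate the continuum model is.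

The gap of this pair moves by 0.6 kcal/mol, which lies within the 0.6 kcal/mol that covers eight cases of ten; too close to call in the gas phase, the pair's order is called in the conductor-like model of toluene: the methyl member has the lower barrier.

How often such an estimate holds was counted on some computed cases of the class; for further cases it may hold less often.

With the geometries unchanged, a better level, ωB97M-V/def2-TZVP, gives gas-phase barriers of 42.3 kcal/mol for the methyl member and 43.9 kcal/mol for the 3,5-difluorophenyl member.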